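`C[CH2:7][OH:3].CC[N:4]=[C:1](C)C`

The bonds to make are H7-C1 and H3-N4, and the bonds to break are H7-C7 and O3-H3, in the step `C[CH2:7][OH:3].CC[N:4]=[C:1](C)C>>C[CH:7]=[O:3].CC[NH:4][CH:1](C)C`. Read from the drawing, the alcohol `C[CH2:7][OH:3]` hands over two hydrogens from neighbouring atoms: H3 from O3 and H7 from C7. The imine `CC[N:4]=[C:1](C)C` takes them on its two ends, the former H3 on N4 and the former H7 on C1. With those hydrogens moved across, C7-O3 rises to a double bond and C1-N4 drops to a single bond. C7 keeps its methyl group and ends up in `CC=O`. N4 keeps its ethyl group, C1 keeps its two methyl groups, and both atoms end up in `CCNC(C)C`. The step drawn here, read from left to right, is an uncatalysed transfer of two hydrogens from an alcohol to an imine.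

Anyone who picks a barrier out of a paper is holding a barrier at some level, and the practical questions are plain. How high is this saddle point at the level that located it? What do other levels give for that same saddle point? The saddle point and the minima on both sides were optimised at B3LYP-D3(BJ)/def2-SVP, and every other level here is a single point on those optimised structures. As for the energies, the setting, unless another is named: electronic energy, B3LYP-D3(BJ)/def2-SVP, the gas phase, with a barrier measured from the separated molecules. Starting with the geometry's own level, the calculation arrives at a barrier that comes to 16.9 kcal/mol in electronic energy above the separated molecules at B3LYP-D3(BJ)/def2-SVP in the gas phase. Taking the single points in turn, the first gives a barrier that comes to 26.0 kcal/mol in electronic energy above the separated molecules at B3LYP/6-31G(d)//B3LYP-D3(BJ)/def2-SVP in the gas phase. The second single point has a barrier that comes to 24.6 kcal/mol in electronic energy above the separated molecules at M06-2X/6-31G(d)//B3LYP-D3(BJ)/def2-SVP in the gas phase.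

Now the step as a whole, from one side of the arrow to the other. The geometry's own level assigns it a -5.2 kcal/mol reaction energy in electronic energy between the separate, relaxed molecules of the two sides at B3LYP-D3(BJ)/def2-SVP in the gas phase. The first single point puts down a -4.9 kcal/mol reaction energy in electronic energy between the separate, relaxed molecules of the two sides at B3LYP/6-31G(d)//B3LYP-D3(BJ)/def2-SVP in the gas phase. The second single point carries a -4.8 kcal/mol reaction energy in electronic energy between the separate, relaxed molecules of the two sides at M06-2X/6-31G(d)//B3LYP-D3(BJ)/def2-SVP in the gas phase.

That leaves the gap between the levels, one single point at a time. How far does the first one stand from the barrier of the geometry's own level? With B3LYP-D3(BJ)/def2-SVP as the reference, B3LYP/6-31G(d)//B3LYP-D3(BJ)/def2-SVP gives a barrier, counted from the separated molecules, that is 9.1 kcal/mol higher, in electronic energy in the gas phase. And the second? With B3LYP-D3(BJ)/def2-SVP as the reference, M06-2X/6-31G(d)//B3LYP-D3(BJ)/def2-SVP gives a barrier, counted from the separated molecules, that is 7.7 kcal/mol higher, in electronic energy in the gas phase.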